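`N#Cc1cccc([N:3]=[N+:5]=[N-:9])c1.C[C:8]#[C:7]Br`

Two bonds have to be made in this case, N3-C8 and N9-C7, and as drawn nothing has to break. The step reads `N#Cc1cccc([N:3]=[N+:5]=[N-:9])c1.C[C:8]#[C:7]Br>>C[c:8]1[n:3](-c2cccc(C#N)c2)[n:5][n:9][c:7]1Br`. As drawn, from left to right, this step is a 1,3-dipolar cycloaddition of an azide to an alkyne.

The structures settle the connectivity. In the azide, N3 carries the aryl ring, with the cyano group meta to it on that ring. N5 is the central nitrogen and bears the formal positive charge, while N9 is the terminal nitrogen and bears the formal negative charge. In the alkyne, C8 carries the methyl group and C7 carries the bromine, and the two carbons are joined by a triple bond. In the product, N3 is bonded to C8 and N9 is bonded to C7. N5 takes part in neither new bond: it stays between N3 and N9. The product holds a five-membered ring made up of three nitrogens and two carbons. The aryl ring, the methyl group and the bromine keep their places on the atoms that carry them, and the cyano group appears unchanged on both sides of the arrow.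

The atoms to watch along the path are N3 with C8, and N9 with C7. For the energies, unless the sentence names something else, read every energy as electronic energy at B3LYP-D3(BJ)/def2-SVP in the gas phase and every barrier as measured from the complex of the two partners. For the bonds, by bond order is meant the Wiberg bond order in the IAO basis. In the calculation, 2% into the stretch of the path in which the bonds change, the electronic energy at B3LYP-D3(BJ)/def2-SVP in the gas phase stands at 16.9 kcal/mol above the complex of the two partners; N3-C8 is 2.52 Å long (bond order 0.07), N9-C7 is 2.48 Å long (0.08).

The path runs in one stage. Where does the transition state lie? The transition state is reached at 27% of the stretch of the path in which the bonds change. How high does it stand? The calculation gives a 22.8 kcal/mol barrier in electronic energy above the complex of the two partners at B3LYP-D3(BJ)/def2-SVP in the gas phase. Beside it stands a 26.6 kcal/mol barrier in electronic energy above the complex of the two partners at ωB97M-V/def2-TZVP//B3LYP-D3(BJ)/def2-SVP in the gas phase. How far have the two forming bonds come at that point? Early or late is judged here by the bond orders: on average the two forming bonds have come 21% of their way at the transition state (early under 40%, late over 60%), which makes it early; the place on the way, in per cent of the stretch, is a second measure.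

What do N3-C8 and N9-C7 look like near the close of the stretch? Along the computed path, 97% into the stretch of the path in which the bonds change, the electronic energy at B3LYP-D3(BJ)/def2-SVP in the gas phase stands at 41.4 kcal/mol below the complex of the two partners; N3-C8 is 1.51 Å long (bond order 1.11), N9-C7 is 1.38 Å long (1.27). At 97% of that stretch the path is not yet at its end: the energy there lies 23.6 kcal/mol above the minimum at the product end of the path. The calculation finds a reaction energy of -65.0 kcal/mol in electronic energy between the minima at the two ends of the path at B3LYP-D3(BJ)/def2-SVP in the gas phase.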